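`N#C[CH2:1][C:6](O)(O)[C-:2]=[NH2+:5]`

C1-C2 has to be made and C1-C6 has to be broken in `N#C[CH2:1][C:6](O)(O)[C-:2]=[NH2+:5]>>N#C[CH2:1][C:2]([NH2:5])=[C:6](O)O`. A class here gathers steps in which the same bonds change; in this step a carbon-carbon bond forms, a carbon-carbon bond breaks, a carbon-carbon single bond becomes a double bond and a carbon-nitrogen double bond becomes a single bond; its fellow members are steps that start from one molecule, from a public data set, recomputed here. Membership goes by the changing bonds and by which of them share an atom, not by what else the molecule bears; the largest member has 10 non-hydrogen atoms.

What is the reactant? It is an open chain. C1 is a methylene carbon that bears the cyano group and is bonded to C6. C6 bears two hydroxyl groups and is also bonded to C2, with four single bonds in all.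

What sits at the other end of the chain? C2 is drawn with a formal negative charge and has just two neighbours, C6 and N5. N5 is joined to C2 by a double bond, bears two hydrogens and is drawn with a formal positive charge.

What changes at these atoms? C1 leaves C6 and binds to C2, the neighbouring carbon. C2-N5 drops to a single bond, and C6-C2 rises to a double bond.

What is new in the product? C2 now bears the amino group N5 and the methylene C1, and its double bond runs to C6, which carries the two hydroxyl groups. Neither formal charge remains.

What shape do the reacting atoms take on the way? At the saddle point three of the four labelled atoms form a ring, and the other labelled atom lies outside it.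

The geometries come from B3LYP-D3(BJ)/def2-SVP; the barriers, electronic energies in the gas phase, count from the minimum at the reactant end of the path. The barrier of this step: 32.9 kcal/mol at M06-2X/def2-TZVP; 34.1 kcal/mol at ωB97M-V/def2-TZVP; the move, +1.2 kcal/mol. Over 137 steps of the class, computed alike, that change has a median of +2.1 kcal/mol; its middle eight tenths run from +1.2 kcal/mol to +2.8 kcal/mol: this step lies at the lower edge of that span. The barrier at ωB97M-V/def2-TZVP of a next step computed alike is estimated by its barrier at M06-2X/def2-TZVP with the class's median added, give or take 0.9 kcal/mol: it held in eight of ten or more of these steps. With nothing added this step's barriers at M06-2X/def2-TZVP and at ωB97M-V/def2-TZVP lie 1.2 kcal/mol apart; adding the median gives 35.0 kcal/mol and leaves 0.9 kcal/mol: within the allowance. This step belongs to the 137 steps counted.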